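`C[c:2]1[cH:4][c:7](C)[nH][c:8]1N`

A methyl group stands on C2 and another on C7, an amino group stands on C8, and C4 bears one hydrogen: these are the four ring carbons of the pyrrole in the step `C[c:2]1[cH:4][c:7](C)[nH][c:8]1N>>C[C:2]1=[CH:4][C:7]2(C)N[C:8]12N`. By its class are meant the steps of two public data sets, computed anew, that share its pattern of bonds formed, broken and changed in order between the same elements. The reactant has a five-membered ring of four carbons and one nitrogen, and that nitrogen bears a hydrogen. The ring nitrogen lies between C7 and C8, with C8 carrying the amino group and C7 a methyl group. C2 is the ring neighbour of C8, and C4 is the ring neighbour of C7. C2-C4 is the ring bond opposite the nitrogen. As drawn with localised bonds, the double bonds of the reactant are C8-C2 and C7-C4. Reactant and product are isomers, and the nitrogen keeps its hydrogen. C8-C7 is the new bond, and it forms between the two carbons that flank the nitrogen. C8-C2 drops to a single bond. C7-C4 drops to a single bond. C2-C4 rises to a double bond. No bond breaks as drawn. The product is bicyclic: C8-C7 closes a three-membered aziridine ring with the nitrogen and a four-membered cyclobutene ring with C2 and C4, and the two rings share C8-C7. C8 now bears the amino group, the ring nitrogen, C2 and C7; C7 bears its methyl group, the ring nitrogen, C4 and C8. C2, with its methyl group, and C4, with its hydrogen, are the two carbons of the double bond in the four-membered ring. On geometries from B3LYP-D3(BJ)/def2-SVP throughout: electronic energies in the gas phase, with barriers from the minimum at the reactant end of the path. 96.7 kcal/mol at M06-2X/def2-TZVP, 96.0 kcal/mol at ωB97M-V/def2-TZVP: this step's barrier moves by -0.7 kcal/mol between the two. Eight of ten of the 60 steps of its class computed alike show a move between -1.9 kcal/mol and -0.7 kcal/mol, with a median of -1.2 kcal/mol: this step lies at the upper edge of that span. A next step of this class computed alike: its barrier at M06-2X/def2-TZVP plus the class's median, give or take 0.7 kcal/mol, is what to expect at ωB97M-V/def2-TZVP: it held in eight of ten or more of these steps. On this step itself 96.7 kcal/mol with the median added gives 95.5 kcal/mol, 0.5 kcal/mol from the 96.0 kcal/mol at ωB97M-V/def2-TZVP: within that allowance; taken as it is, the barrier at M06-2X/def2-TZVP misses that at ωB97M-V/def2-TZVP by 0.7 kcal/mol; this step is one of the 60 steps counted.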